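The ring of reacting atoms in which the bonds change has six members at the saddle point of this step: `C[C:6](C(N)[CH2:5][OH:9])=[O:4]>>C[CH:6](C(N)[CH:5]=[O:9])[OH:4]`. The bonds that change in this step: a carbon-hydrogen bond forms, a hydrogen-oxygen bond forms, a carbon-hydrogen bond breaks, a hydrogen-oxygen bond breaks, a carbon-oxygen single bond becomes a double bond and a carbon-oxygen double bond becomes a single bond; the members of its class, steps that start from one molecule, drawn from two public data sets and recomputed here, share this pattern. The class takes in which changing bonds share an atom and leaves out all else in a structure; in size the members go up to 10 non-hydrogen atoms. At the saddle point those six reacting atoms run C5, H5, C6, O4, H9, O9 and back to C5. The reactant is an open chain of four carbons that carries a ketone and a primary alcohol, with an amino group on the carbon between them. C6 is the ketone carbon: it bears O4 as its carbonyl oxygen, a methyl group and the amino carbon. C5 is the alcohol carbon: it bears H5, one further hydrogen and O9, and O9 carries H9. The amino carbon joins C5 to C6. C5-H5 breaks and C6-H5 forms, which hands H5 from the alcohol carbon to the ketone carbon. O9-H9 breaks and O4-H9 forms, which hands H9 from the alcohol oxygen to the ketone oxygen. C5-O9 rises to a double bond and C6-O4 drops to a single bond. The product is an aldehyde at C5, with O9 as its carbonyl oxygen, and a secondary alcohol at C6, which now bears the former H5 and the hydroxyl group of O4 and the former H9. In this class one molecule passes through the saddle point; level, geometries and harmonic frequencies: B3LYP-D3(BJ)/def2-SVP, gas phase; both barriers count from the minimum at the reactant end of the path. To the electronic barrier is added the change in zero-point energy, the energy that a molecule's vibrations keep even at absolute zero. A correction of -4.4 kcal/mol leads from this step's barrier of 53.3 kcal/mol in electronic energy to 48.9 kcal/mol with zero-point energy. In the 76 steps counted for this class the median correction is -4.2 kcal/mol, four in five from -5.1 kcal/mol to -3.3 kcal/mol; this step's correction lies inside that range. With 4.2 kcal/mol taken off, the electronic barrier met the barrier with zero-point energy within 0.9 kcal/mol in at least four of five counted steps; the same serves for a further step of the class. What the median correction gives here, 49.1 kcal/mol, misses the computed 48.9 kcal/mol by 0.2 kcal/mol: inside the margin.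

How often such an estimate holds was counted on some computed cases of the class; for further cases it may hold less often.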